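What could the forecaster see, and what not? It had the two drawn structures, the reactant `C[C:6](=O)[C@@H:1](N)[C:2](C)=[C:3]=O` and the product `C[C:6](=O)[C:3](=O)/[C:2](C)=[CH:1]\N`, the list of bonds that change, and the method to be used. It had no number from the calculation.

What do the structures say by themselves? In the reactant the acetyl carbon C6 is bonded to C1, the carbon that carries the amino group and one hydrogen. C1 is bonded to C2, which carries a methyl group, and C2 is doubly bonded to the ketene carbon C3. In the product C6 is bonded to C3, which is now a ketone carbon next to the acetyl carbonyl group. Between the two pictures C6-C1 breaks and C3-C6 forms. C3-C2 drops to a single bond, and C2-C1 rises to a double bond. No bond to hydrogen changes. The reacting atoms C6, C1, C2 and C3 make a ring of four atoms at the saddle point.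

How high did the forecaster put the barrier? The forecaster reasoned that the amino group would feed its lone pair toward C1 as the acetyl group loosens. It thought that the ketene carbon would welcome the migrating acyl group. The forecaster argued that the acyl carbonyl and the amino group should both stabilise a bridged arrangement, so that the barrier should come out below that of an alkyl shift.

Where did it put the transition state? The forecaster judged the step to be downhill, since the product should gain conjugation and exchange a cumulene for ordinary carbonyl groups. It reasoned that this should pull the saddle point toward the reactant side, but that the migrating carbon would need to lie about equally distant from both ends. The forecaster concluded that the transition state should be central. It expected the forming bond to be the longer of the two.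

What does the calculation give for the geometry? At the saddle point C6-C1 at the transition state, 2.18 Å, is longer than C3-C6, 2.06 Å. The forecaster's guess that the forming bond would be the longer of the two did not hold.

What do the bond orders say of the same picture? For what follows, the charges are IAO charges and the bond orders are of Wiberg's kind, in the IAO basis, at B3LYP-D3(BJ)/def2-SVP on the data set's geometries. The migrating carbon is held by C6-C1 with a bond order of 0.33 at the transition state and C3-C6 with a bond order of 0.36. The backbone shows C3-C2 with a bond order of 1.51 and C2-C1 with a bond order of 1.10. On the share of change: C6-C1 has made 65% of its change in bond order, and C3-C6 has made 39% of its change in bond order. For the pair, the two forming and breaking bonds have made 52% of their change in bond order on average. The charges come to 0.25 e on C6, 0.33 e on C3 and 0.05 e on C1.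

How are the energies given? For all of them, the level is B3LYP-D3/TZVP in the gas phase and the energies are given in electronic energy, unless something else is named; a barrier is counted from the reactant as the data set optimised it on its own. The RGD1 data set reports no path followed from this saddle point at a DFT level; it assigned the saddle point to this reaction with a trained classifier; the energies, at B3LYP-D3/TZVP, are the set's own, and the bond orders and charges are ours, at B3LYP-D3(BJ)/def2-SVP on the set's geometries. The data set lists this step in the opposite direction: the side told here as the reactant is the one that it lists as the product, and the barrier told here is counted from the data set's own energies of the saddle point and of that side.

How high is the saddle point? The calculation gives a 46.3 kcal/mol barrier in electronic energy at B3LYP-D3/TZVP in the gas phase (above the reactant as the data set optimised it on its own). Between the two sides the calculation gives a reaction energy in electronic energy at B3LYP-D3/TZVP in the gas phase (between the molecules of the two sides, each as the data set optimised it on its own) that comes to -18.1 kcal/mol. For the way back it gives a 64.4 kcal/mol reverse barrier in electronic energy at B3LYP-D3/TZVP in the gas phase (above the product as the data set optimised it on its own).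

What became of each item? On the breaking bond: the blind forecast of 2.05 Å for C6-C1 at the transition state came out 0.13 Å too short, which counts as a hit. On the forming bond: the forecast of 2.10 Å for C3-C6 came out 0.04 Å too long, which counts as a hit. On the position of the saddle point: the blind forecast that the transition state would be central holds: the transition state is central. On the barrier: the blind forecast of 28.0 kcal/mol for the barrier in electronic energy at B3LYP-D3/TZVP in the gas phase (above the reactant as the data set optimised it on its own) came out 18.3 kcal/mol too low.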